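`Br[C:8]#[N+:3][O-:9].C[C:5](C)=[CH:7]Cl`

Two bonds form in this reaction, C8-C7 and O9-C5. No bond of the drawn structures breaks outright. C8-N3 drops to a double bond, and C7-C5 drops to a single bond.

The partners are `Br[C:8]#[N+:3][O-:9]` and `C[C:5](C)=[CH:7]Cl`. In the former, C8 carries the bromine and is triply bonded to N3, which bears a formal positive charge, and O9 sits on N3 with a formal negative charge. In the latter, C5 carries two methyl groups and C7 carries a chlorine and a hydrogen. The product is `C[C:5]1(C)[O:9][N:3]=[C:8](Br)[C@H:7]1Cl`. Its ring has five members, running from C5 through O9, N3 and C8 to C7. The chain C8, N3, O9 supplies three ring atoms and the alkene supplies the other two.

The drawing leaves several things open. Does the ring close in a single pass, or does something stop on the way? Where on the path does the energy reach its top, and how high is that top? How do the two new bonds stand at the points in between?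

The number of stages comes to be settled at once: the path runs in one stage. At the saddle point the reacting atoms form a ring of five atoms.

Where does the top of the path lie? To speak of how much a bond has changed, a yardstick is needed: bond orders are Wiberg bond orders in the IAO basis. On that yardstick the transition state lies at 26% of the stretch of the path in which the bonds change, and judged by how far the bond changes have come, the transition state is early.

How high is the top? A convention comes in here: what follows is electronic energy at B3LYP-D3(BJ)/def2-SVP in the gas phase wherever nothing else is named, with each barrier counted from the complex of the two partners. For the closing of the ring the calculation finds a barrier of 14.1 kcal/mol in electronic energy above the complex of the two partners at B3LYP-D3(BJ)/def2-SVP in the gas phase. On the same geometry, the second method returns a barrier of 16.9 kcal/mol in electronic energy above the complex of the two partners at ωB97M-V/def2-TZVP//B3LYP-D3(BJ)/def2-SVP in the gas phase.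

What do the two contacts look like at the top itself? The things to look at are the distance from the bromine-bearing carbon to the chlorine-bearing carbon, and the distance from the oxygen to the carbon with the two methyl groups: at 26% of the stretch of the path in which the bonds change the electronic energy at B3LYP-D3(BJ)/def2-SVP in the gas phase is 14.1 kcal/mol above the complex of the two partners, with C8-C7 at 2.25 Å (bond order 0.26), O9-C5 at 2.42 Å (0.17).

The next place to look lies beyond the saddle point, near the middle of the stretch. The same two distances and their bond orders are what to read there: at 49% of the stretch of the path in which the bonds change the electronic energy at B3LYP-D3(BJ)/def2-SVP in the gas phase is 6.2 kcal/mol above the complex of the two partners, with C8-C7 at 1.95 Å (bond order 0.62), O9-C5 at 2.21 Å (0.40).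

When does each new bond pass its own midpoint? For the carbon-carbon contact, C8-C7 is half changed at 41% of the stretch of the path in which the bonds change. For the oxygen-carbon contact, O9-C5 is half changed at 53% of that stretch.

What remains is the product end of the path. There the question is how the two ring bonds stand, and where the energy has arrived relative to the complex: at 99% of the stretch of the path in which the bonds change the electronic energy at B3LYP-D3(BJ)/def2-SVP in the gas phase is 36.2 kcal/mol below the complex of the two partners, with C8-C7 at 1.53 Å (bond order 0.99), O9-C5 at 1.63 Å (0.80).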